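The forecaster could see the drawn reaction, the bonds that change, the level and the medium; it could see no number of the calculation. The reaction as drawn is `CC(C)(C)[C:9]1=[C:5](c2ccco2)[C:2](=[O:6])[C:10](=[O:4])[O:1]1>>CC(C)(C)[C:9]([C:5](c1ccco1)=[C:2]=[O:6])=[O:1].[C-:10]#[O+:4]`.

As drawn, from left to right, this step is a loss of carbon monoxide from a furan-2,3-dione to an alpha-oxoketene.

What can be read from the drawing? The dione ring has five members. Its atoms are O1, C10, C2, C5 and C9. C10 carries O4, C2 carries O6, C5 carries the furyl group, and C9 carries the tert-butyl group. O1-C10 and C10-C2 break, and C10 leaves with O4 as carbon monoxide. O1-C9 rises to a double bond, C2-C5 rises to a double bond, C10-O4 rises to a triple bond, and C5-C9 drops to a single bond.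

How should the electrons move? The forecaster pictured a single closed loop. It reasoned that a lone pair on O1 would become the new carbonyl bond at C9. It expected the ring double bond to migrate towards C2.

How high should the barrier be? The forecaster reasoned that the furyl group on C5 would stabilize the developing ketene. It thought that the tert-butyl group on C9 would stabilize the developing ketone. Such help should lower the barrier somewhat.

Which breaking bond should stretch more? The forecaster argued that the oxygen lone pair would pull O1-C10 apart and leave it the more stretched. It expected C10-C2 to stretch less against the double bond character of the ketone.

Where should the saddle point fall? The forecaster concluded that both bonds would be elongated and neither near rupture, and that the transition state would sit in the middle of the path.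

What does the step cost from end to end? Energies are given in electronic energy at ωB97M-V/def2-TZVP//B3LYP-D3(BJ)/def2-SVP in the gas phase, unless something else is named, and a barrier is counted from the reactant at its lowest located minimum. The calculation assigns the step a reaction energy in electronic energy between the separate, relaxed molecules of the two sides at ωB97M-V/def2-TZVP//B3LYP-D3(BJ)/def2-SVP in the gas phase that comes to 16.0 kcal/mol.

What stands between the two ends? The path has to cross a barrier in electronic energy above the reactant at its lowest located minimum at ωB97M-V/def2-TZVP//B3LYP-D3(BJ)/def2-SVP in the gas phase that comes to 31.5 kcal/mol. The blind forecast of 28.0 kcal/mol for the barrier in electronic energy above the reactant at its lowest located minimum at ωB97M-V/def2-TZVP//B3LYP-D3(BJ)/def2-SVP in the gas phase came out 3.5 kcal/mol too low.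

Does the path stop anywhere on the way? The path runs in two stages through a single transition state, with no minimum between them.

How far does O1 part from C10? The optimised structures have O1-C10 measuring 1.38 Å at the reactant end of the path and O1-C10 measuring 2.11 Å at the transition state. The forecast of 2.00 Å for O1-C10 came out 0.11 Å too short, which counts as a hit.

And the bond from C10 to the ketone carbon? The computed path has C10-C2 measuring 1.55 Å at the reactant end of the path and C10-C2 measuring 2.15 Å at the transition state. The forecast of 1.85 Å for C10-C2 came out 0.30 Å too short.

How does the charge move around the departing carbon? Bond orders are Wiberg bond orders in the IAO basis and charges are IAO charges, at B3LYP-D3(BJ)/def2-SVP. The departing carbon C10 carries a charge of 0.48 e on C10 at the reactant end of the path and a charge of 0.25 e on C10 at the transition state. Its ring neighbour O1 carries a charge of -0.31 e on O1 at the reactant end of the path and a charge of -0.41 e on O1 at the transition state, and its other neighbour C2 carries a charge of 0.30 e on C2 at the reactant end of the path and a charge of 0.44 e on C2 at the transition state.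

How far has the step come at its saddle point? The remaining ring atoms show a bond order of 1.64 for O1-C9, a bond order of 1.41 for C2-C5 and a bond order of 1.14 for C5-C9. For the two bonds to C10, the bond order of C10-C2 at the transition state, 0.30, is larger than that of O1-C10, 0.22. In terms of progress, O1-C10 has made 79% of its change in bond order at the transition state, and C10-C2 has made 66% of its change in bond order. Across the pair, on average the two breaking bonds stand at 72% of their change in bond order. The blind forecast that the transition state would be central does not hold: the transition state is late.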